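Let us begin with the bonds you have to make in `[CH:2]#[N+:7][CH2-:4].N#CC[CH:8]=[CH2:1]>>N#CC[C@@H:8]1[CH2:4][N:7]=[CH:2][CH2:1]1`: C2-C1 and C4-C8 form, and the drawing shows no bond that breaks. The step drawn here, read from left to right, is a 1,3-dipolar cycloaddition of a nitrile ylide to an alkene.

Take the two molecules one at a time. In `[CH:2]#[N+:7][CH2-:4]` you see three heavy atoms in a row: C2 carries one hydrogen and is joined to N7 by a triple bond, N7 bears the formal positive charge, and C4 is a methylene end with the formal negative charge. In `N#CC[CH:8]=[CH2:1]` the double bond runs between C8 and C1: C1 is the terminal methylene, and C8 holds a side chain, a methylene that ends in the cyano group. So each outer carbon of `[CH:2]#[N+:7][CH2-:4]` meets one alkene carbon: C2 bonds to C1, and C4 bonds to C8.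

The drawn product `N#CC[C@H:8]1[CH2:1][CH:2]=[N:7][CH2:4]1` holds a five-membered ring. Walk round it and you pass C8, C4, N7, C2 and C1, and then you are back at C8. C1-C8 drops to a single bond. The cyano group and its methylene stay where they were, on C8. N7 now holds a double bond to C2, and no formal charge remains.

You have the atoms; now you need the path. For everything that comes now, unless something else is named, barriers are counted from the complex of the two partners and given in electronic energy, in the gas phase, at B3LYP-D3(BJ)/def2-SVP. Likewise, by bond order is meant the Wiberg bond order in the IAO basis.

Look at the distances C2-C1 and C4-C8 near the start of the stretch where they change. The point at 2% of the stretch of the path in which the bonds change has an electronic energy at B3LYP-D3(BJ)/def2-SVP in the gas phase of 3.8 kcal/mol above the complex of the two partners, with 2.76 Å for C2-C1 (bond order 0.07), 2.91 Å for C4-C8 (0.05).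

Where does the transition state lie? 36% of the stretch of the path in which the bonds change lies before the transition state.

How far have the two forming bonds come at that transition state? The two forming bonds have made 25% of their change in bond order at the transition state, on average: by that measure (under 40% early, over 60% late) it is early; where it lies on the way, in per cent of the stretch, is another measure.

And how high is it? The calculation gives a barrier of 8.4 kcal/mol in electronic energy above the complex of the two partners at B3LYP-D3(BJ)/def2-SVP in the gas phase. Beside that stands a barrier of 9.9 kcal/mol in electronic energy above the complex of the two partners at ωB97M-V/def2-TZVP//B3LYP-D3(BJ)/def2-SVP in the gas phase.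

Now return to C2-C1 and C4-C8, on the other side of the transition state. The point at 76% of the stretch of the path in which the bonds change has an electronic energy at B3LYP-D3(BJ)/def2-SVP in the gas phase of 21.3 kcal/mol below the complex of the two partners, with 1.86 Å for C2-C1 (bond order 0.82), 2.08 Å for C4-C8 (0.76). The path goes on beyond the point at 76% of that stretch: the energy there is still 44.4 kcal/mol above the minimum at the product end of the path. The step has a reaction energy of -65.7 kcal/mol in electronic energy between the minima at the two ends of the path at B3LYP-D3(BJ)/def2-SVP in the gas phase. On the same geometries the more reliable ωB97M-V/def2-TZVP gives this step a reaction energy of -72.7 kcal/mol.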